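Both paths share one reactant, `C=CCSC(=C)c1ccc([N+](=O)[O-])cc1`, and one product, `C=CCCC(=S)c1ccc([N+](=O)[O-])cc1`. With the reacting atoms labelled, the step is `O=[N+]([O-])c1ccc([C:7]([S:9][CH2:1][CH:8]=[CH2:5])=[CH2:3])cc1>>O=[N+]([O-])c1ccc([C:7](=[S:9])[CH2:3][CH2:5][CH:8]=[CH2:1])cc1`.

Reading the left side first: C7 carries the nitrophenyl ring, a double bond to C3 and a single bond to S9. From S9 a chain runs through C1 and C8 to C5, with a double bond between C8 and C5. On the right side, C7 still carries the ring and now has a double bond to S9. C3 is tied to C5, and the double bond of the chain stands between C1 and C8.

Bond by bond, for both paths: C3-C5 forms, S9-C1 breaks, C7-S9 rises to a double bond, C3-C7 drops to a single bond, C1-C8 rises to a double bond and C8-C5 drops to a single bond. At the transition state the reacting atoms form a ring of six atoms: C3, C7, S9, C1, C8 and C5, in that sequence round the ring.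

The fork is in the shape of that ring. At the saddle point of the chair path the six atoms lie roughly as in the chair form of cyclohexane; on the boat path they lie roughly as in its boat form.

A convention for what comes next: charges are IAO charges and bond orders are Wiberg bond orders in the IAO basis, at B3LYP-D3(BJ)/def2-SVP. Open questions, to keep in front of me: How far have C3-C5 and S9-C1 come at each saddle point? How high is each barrier? Do the two paths differ in reaction energy? Which atoms, if any, differ in charge between the two transition states?

Take the chair path. C3-C5 stands at 48% of its change in bond order at the chair transition state, and S9-C1 stands at 46% of its change in bond order.

Now the boat path, same two bonds. C3-C5 stands at 40% of its change in bond order at the boat transition state, and S9-C1 stands at 56% of its change in bond order. As for the place of the saddle point along each path, the transition state is central in both paths.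

Now the heights. Unless the sentence names something else, read every energy as electronic energy at ωB97M-V/def2-TZVP on geometries from B3LYP-D3(BJ)/def2-SVP in the gas phase and every barrier as measured from the reactant at its lowest located minimum. Laying the boat path beside the chair path, from the boat path to the chair path the barrier in electronic energy above the reactant at its lowest located minimum at ωB97M-V/def2-TZVP//B3LYP-D3(BJ)/def2-SVP in the gas phase goes down by 6.7 kcal/mol, from 32.2 kcal/mol to 25.5 kcal/mol. The chair path is favoured over the boat path, of the paths computed.

A second reading comes from the method behind the geometries: the barrier in electronic energy above the reactant at its lowest located minimum at B3LYP-D3(BJ)/def2-SVP in the gas phase on the chair path, 18.7 kcal/mol, is lower than that on the boat path, 24.2 kcal/mol.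

What of the reaction energies? The reaction energy in electronic energy between the reactant and the product, each at its lowest located minimum at ωB97M-V/def2-TZVP//B3LYP-D3(BJ)/def2-SVP in the gas phase on the boat path, -0.8 kcal/mol, and that on the chair path, -1.6 kcal/mol, are about the same.

Back to the transition states themselves, one bond at a time. For the bond that forms, the share of its change in bond order that C3-C5 has made at the boat transition state, 40%, is smaller than that at the chair transition state, 48%. For the bond that breaks, the share of its change in bond order that S9-C1 has made at the boat transition state, 56%, is larger than that at the chair transition state, 46%.

Charges come next. The two paths are about the same in the charge on C3, the charge on C1 and the charge on C5, all at the transition state. S9 is the atom left to look at: the charge on S9 at the boat transition state, -0.06 e, is more negative than that at the chair transition state, -0.01 e.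

Does the charge on S9 go along with the barrier here?

In this pair the lower barrier in electronic energy above the reactant at its lowest located minimum at ωB97M-V/def2-TZVP//B3LYP-D3(BJ)/def2-SVP in the gas phase goes with the less negative charge on S9 at the transition state.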